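`C[C:3]([CH3:4])=[C:2](C)[N-:5][N+:1]#[C:6]c1ccccc1`

With H4-C6 to be made and H4-C4 to be broken, what does the step `C[C:3]([CH3:4])=[C:2](C)[N-:5][N+:1]#[C:6]c1ccccc1>>C[C:3](=[CH2:4])/[C:2](C)=[N:5]\[N:1]=[CH:6]\c1ccccc1` change in the drawn structures, and what stands on each side?

As drawn, from left to right, this step is a [1,6] shift of hydrogen from a methyl group, cis to the dipole on the far carbon of the vinyl group, to the nitrile carbon of an N-vinyl nitrile imine, giving an azine.

This shift is one of two rival steps of this nitrile imine, and this calculation does not show it to beat the other, ring closure to a 4H-pyrazole.

The left-hand side is one molecule, the nitrile imine `C[C:3]([CH3:4])=[C:2](C)[N-:5][N+:1]#[C:6]c1ccccc1`, an open chain that ends in a phenyl group and has a formal negative charge on N5 beside a formal positive charge on N1. The right-hand side is also one molecule, the azine `[CH2:4]=[C:3](C)/[C:2](C)=[N:5]\[N:1]=[CH:6]\c1ccccc1`, which bears no formal charge. H4 is one of the three hydrogens of the methyl carbon C4 in the nitrile imine, and H4-C4 breaks, which leaves C4 as a methylene end. C6 carries no hydrogen on the left, and H4-C6 is the new bond, the sole bond to hydrogen at C6 on the right. The phenyl group sits on C6, and a second methyl group sits on C3. The remaining changes of the drawing lie in the chain between C4 and C6. C4-C3 rises to a double bond. C3-C2 drops to a single bond. C2-N5 rises to a double bond. N1-C6 is a triple bond in the nitrile imine and a double bond in the azine.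

A single level serves throughout, B3LYP-D3(BJ)/def2-SVP in the gas phase, for geometries and harmonic frequencies too; throughout this class one molecule becomes another; each reaction energy is the difference between the reactant and the product, each at its lowest located minimum: what the product side has, less what the reactant side has.

This step's reaction energy is -21.2 kcal/mol in electronic energy and -20.2 kcal/mol with zero-point energy: a correction of +1.0 kcal/mol.

The correction is a change in zero-point energy, the energy that every vibration keeps even at absolute zero: no molecule is gained or lost here, so the correction reflects stiffer or softer vibrations, not more or fewer of them.

Over all 17,607 computed steps in which one molecule becomes another, whatever their class, none larger than 26 non-hydrogen atoms, the median correction is 0.0 kcal/mol, four in five from -0.9 kcal/mol to +1.9 kcal/mol; for any such step of a class not counted here the rule by the count of molecules lets the electronic reaction energy stand as the estimate; margin 1.9 kcal/mol.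

In this one class 99 steps are counted: median correction +0.7 kcal/mol, four fifths of them between +0.3 kcal/mol and +1.0 kcal/mol; this step lies at the upper end of that range.

Knowing the class sharpens the estimate: add 0.7 kcal/mol to the electronic reaction energy of a further step to reach the one with zero-point energy, margin 0.4 kcal/mol (how far that range reaches from its median: at least four in five of the counted steps stay within that margin); such a margin covers the correction alone and says nothing of how accurate either reaction energy is; 0.4 kcal/mol on a median correction of 0.7 kcal/mol: more than half: what the class adds for a further step is the direction of the correction more than a number.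

Here the rule by the count of molecules leaves -21.2 kcal/mol as it stands, and the calculation gives -20.2 kcal/mol: a gap of 1.0 kcal/mol, inside that rule's margin of 1.9 kcal/mol.

The class's rule, worked likewise: -21.2 kcal/mol plus 0.7 kcal/mol gives -20.5 kcal/mol, and that lies 0.3 kcal/mol from the computed -20.2 kcal/mol, inside the class's margin of 0.4 kcal/mol; on this step the class's rule is the closer of the two. This step's electronic reaction energy is better taken from ωB97M-V/def2-TZVP, which on the same geometries gives -29.3 kcal/mol.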